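In the reactant of `C[Si](C)(C)C[n:7]1[n:5][c:4](C)[o:8][c:9]1=O>>C[Si](C)(C)C[N-:7][N+:5]#[C:4]C.O=[C:9]=[O:8]`, a methyl group sits on C4, and N7 carries a methylene carbon bonded to a silicon atom with three methyl groups. As drawn, from left to right, this step is a loss of carbon dioxide from a 1,3,4-oxadiazol-2(3H)-one to a nitrile imine.

What does the reactant's ring contain? It has five atoms: N7, N5, C4, O8 and C9. C9 carries a carbonyl oxygen outside the ring and is bonded to N7 and O8. C4 is bonded to O8 and N5.

Which bonds break? C4-O8 breaks, and N7-C9 breaks. The ring opens at these two places and its atoms part into two molecules: C9 and O8 form one, with the carbonyl oxygen, and C4, N5 and N7 form the chain of the other.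

What do the two products look like as drawn? C9-O8 rises to a double bond, and C9 stands doubly bonded to both oxygens in carbon dioxide. C4-N5, drawn double in the ring, is drawn triple in the chain. N5 bears a positive formal charge, and N7 bears a negative one.

Every barrier is taken from the reactant at its lowest located minimum; the geometries are those optimised in the gas phase, and a solvent model enters by single-point energies on them; one level serves throughout, B3LYP-D3(BJ)/def2-SVP, and the energies are electronic. This step has a barrier of 55.0 kcal/mol in the gas phase and one of 52.2 kcal/mol in a conductor-like polarizable continuum model of toluene, a shift of -2.8 kcal/mol with the change of medium. Looking at all 111 counted steps of this class, a median shift of -2.1 kcal/mol is found, and a span of -2.8 kcal/mol to -1.4 kcal/mol for eight of ten; this step is one of the counted; it lies at the lower edge of that span. When a further step of the class is taken up, the class's rule gives that step's barrier in the conductor-like model of toluene as the one in the gas phase less 2.1 kcal/mol, plus or minus 0.7 kcal/mol, the span's greatest distance from the median; no error of a continuum model is in that margin, only the spread of the shift. Taking this step as the case, 55.0 kcal/mol less 2.1 kcal/mol is 52.9 kcal/mol, and the calculation in the conductor-like model of toluene has 52.2 kcal/mol, so that 0.7 kcal/mol lies between the two, inside the margin; without the 2.1 kcal/mol of the rule the gap is 2.8 kcal/mol.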